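`O=[N+]([O-])c1ccc([N:7]=[N+:1]=[N-:6])cc1.C1[CH:8]=[CH:4]1`

I start with the ring in which the bonds change. At the saddle point the reacting atoms form a ring of five: N7, N1, N6, C4, C8. Three of them come from the azide, two from the alkene.

Let me place them. The azide is `O=[N+]([O-])c1ccc([N:7]=[N+:1]=[N-:6])cc1`. N7 carries the aryl group, and a nitro group stands at the opposite position of that benzene ring. N1 is the middle nitrogen, drawn with a positive charge. N6 is the terminal nitrogen, drawn with a negative charge. The other molecule is `C1[CH:8]=[CH:4]1`, a ring of three carbons in which C8 and C4 share the double bond.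

Now the changes. N7-C8 forms. N6-C4 forms. C8-C4 drops to a single bond. N7-N1 drops to a single bond. The product is `O=[N+]([O-])c1ccc([N:7]2[N:1]=[N:6][C@H:4]3C[C@@H:8]23)cc1`, where the small carbon ring is kept and shares the C8-C4 edge with the new nitrogen ring. The formal charges are gone.

That is the step. Now I need a height for it, and a height needs a convention. Here it is: what follows is electronic energy at B3LYP-D3(BJ)/def2-SVP in the gas phase wherever nothing else is named, with each barrier counted from the separated molecules. The saddle point and the minima on both sides were optimised at B3LYP-D3(BJ)/def2-SVP; all other levels are single points on these geometries.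

What is open? What does each other level do to this barrier? Which way, and by how much?

I take the levels by name, starting with the sibling that lacks the dispersion term. For this one, set against B3LYP-D3(BJ)/def2-SVP, B3LYP/6-31G(d)//B3LYP-D3(BJ)/def2-SVP raises the barrier, counted from the separated molecules, by 4.2 kcal/mol, both in electronic energy in the gas phase.

Next I put the dispersion term back and keep that basis set. Now, set against B3LYP-D3(BJ)/def2-SVP, B3LYP-D3(BJ)/6-31G(d)//B3LYP-D3(BJ)/def2-SVP lowers the barrier, counted from the separated molecules, by 1.4 kcal/mol, both in electronic energy in the gas phase.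

Then comes the triple-zeta basis set. Here, set against B3LYP-D3(BJ)/def2-SVP, B3LYP-D3(BJ)/def2-TZVP//B3LYP-D3(BJ)/def2-SVP raises the barrier, counted from the separated molecules, by 2.7 kcal/mol, both in electronic energy in the gas phase.

Two levels remain, and both use that same basis set. For one of them, set against B3LYP-D3(BJ)/def2-SVP, M06-2X/def2-TZVP//B3LYP-D3(BJ)/def2-SVP raises the barrier, counted from the separated molecules, by 7.9 kcal/mol, both in electronic energy in the gas phase.

For the other, set against B3LYP-D3(BJ)/def2-SVP, PBE0-D3(BJ)/def2-TZVP//B3LYP-D3(BJ)/def2-SVP raises the barrier, counted from the separated molecules, by 2.4 kcal/mol, both in electronic energy in the gas phase.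

Those are the shifts. Now I want the barriers themselves, level by level in the order I just walked. In the calculation, with the saddle point and the minima on both sides kept as optimised at B3LYP-D3(BJ)/def2-SVP, the barrier in electronic energy above the separated molecules in the gas phase comes to 8.1 kcal/mol at B3LYP-D3(BJ)/def2-SVP, 12.3 kcal/mol at B3LYP/6-31G(d), 6.7 kcal/mol at B3LYP-D3(BJ)/6-31G(d), 10.8 kcal/mol at B3LYP-D3(BJ)/def2-TZVP, 16.0 kcal/mol at M06-2X/def2-TZVP and 10.5 kcal/mol at PBE0-D3(BJ)/def2-TZVP.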